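Look at the two reactants with me, and read only what is drawn. One is a bare anion, `[Cl-:3]`, a single atom with a formal negative charge and nothing attached to it. The other is `C#C[CH2:5][Br:2]`. Its reacting carbon, C5, is a methylene group: it carries two hydrogens, the bromine atom Br2, and a carbon of the terminal alkyne. So the triple bond sits directly next to the reacting centre, while the alkyne itself appears unchanged on both sides of the arrow.

What has to happen? Compare with the products, `C#C[CH2:5][Cl:3]` and `[Br-:2]`. The bond Cl3-C5 forms. The bond C5-Br2 breaks. The negative charge that begins on Cl3 ends on Br2. Two bonds change, both at the same carbon, and nothing else in the drawing is touched.

That leaves you with questions the drawing cannot settle. Does the path run through one stage or through an intermediate? Where along the path does the transition state lie? How high is it? We walk from the reactant end to the product end and take them as they come.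

Two conventions are needed. On the bookkeeping of bonds, by bond order is meant the Wiberg bond order in the IAO basis, by charge the IAO charge. On energies, energies are given in electronic energy at B3LYP-D3(BJ)/ma-def2-SVP (with p functions on hydrogen) in a conductor-like polarizable continuum model of acetonitrile, unless something else is named, and a barrier is counted from the complex of the two partners; the geometries were optimised in that medium too.

Start on the reactant side and keep your eye on C5 and its two halogen neighbours. How close has Cl3 come, and how long is the bond to Br2? In the calculation, at 25% of the stretch of the path in which the bonds change the electronic energy at B3LYP-D3(BJ)/ma-def2-SVP (with p functions on hydrogen) in a conductor-like polarizable continuum model of acetonitrile is 9.4 kcal/mol above the complex of the two partners, with Cl3-C5 at 2.78 Å (bond order 0.12), C5-Br2 at 2.33 Å (0.69).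

Now, is there a resting place further on? As for the shape of the profile, the path has a single stage. Where is its top? Along this walk, the transition state comes at 52% of the stretch of the path in which the bonds change. And if you go by the bonds themselves, judged by how far the bond changes have come, the transition state is central.

You will want to know where each bond passes its midpoint. For the bond being made, Cl3-C5 is half changed at 62% of the stretch of the path in which the bonds change. For the bond being given up, C5-Br2 is half changed at 44% of that stretch.

How high is the top? The path's own level yields a 13.6 kcal/mol barrier in electronic energy above the complex of the two partners at B3LYP-D3(BJ)/ma-def2-SVP (with p functions on hydrogen) in a conductor-like polarizable continuum model of acetonitrile. Re-evaluating the energy on the same geometries with the second functional returns an 18.4 kcal/mol barrier in electronic energy above the complex of the two partners at ωB97M-V/def2-TZVP//B3LYP-D3(BJ)/ma-def2-SVP (with p functions on hydrogen) in a conductor-like polarizable continuum model of acetonitrile.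

Finally, go to the product end of the stretch and look at the same three atoms once again. What is the distance from Cl3 to C5 there, and where does Br2 stand? The computed path shows that at 100% of the stretch of the path in which the bonds change the electronic energy at B3LYP-D3(BJ)/ma-def2-SVP (with p functions on hydrogen) in a conductor-like polarizable continuum model of acetonitrile is 3.0 kcal/mol above the complex of the two partners, with Cl3-C5 at 1.93 Å (bond order 0.86), C5-Br2 at 3.08 Å (0.05).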